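`CCC(=O)[C@H:7]([CH:1]=[CH2:5])[O:6][C:8](OC)=[CH2:9]`

The bonds that change lie in a ring of six atoms, C5, C1, C7, O6, C8 and C9, which takes a chair shape at the transition state, with the ketone carbonyl group s-cis to the forming C7-C1 double bond. The reactant `CCC(=O)[C@H:7]([CH:1]=[CH2:5])[O:6][C:8](OC)=[CH2:9]` holds this chain open at one place. C7 carries the vinyl group C1-C5, the propanoyl group and the oxygen O6. O6 is in turn bonded to C8, which bears a methoxy group and the terminal methylene C9. In the product `CCC(=O)/[CH:7]=[CH:1]\[CH2:5][CH2:9][C:8](OC)=[O:6]` the two methylene ends are joined and the oxygen has left C7. One bond, C9-C5, forms. One bond, O6-C7, breaks. C8-O6 rises to a double bond and becomes the carbonyl of a methyl ester, while C9-C8 drops to a single bond. C7-C1 rises to a double bond next to the ketone, while C1-C5 drops to a single bond. All six changes belong to a single step with a single saddle point.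

How high does that saddle point stand above the reactant? And does a single geometry yield a single number for this height? A convention has to be fixed at this point: unless something else is named, an energy here is an electronic energy at ωB97M-V/def2-TZVP on geometries from B3LYP-D3(BJ)/def2-SVP in the gas phase, and a barrier is counted from the reactant at its lowest located minimum. With it, the step has a barrier in electronic energy above the reactant at its lowest located minimum at ωB97M-V/def2-TZVP//B3LYP-D3(BJ)/def2-SVP in the gas phase that comes to 26.8 kcal/mol.

What do the other levels give for the same structures? Set side by side, the barrier in electronic energy above the reactant at its lowest located minimum in the gas phase, always with the saddle point and the minima on both sides as optimised at B3LYP-D3(BJ)/def2-SVP, comes to 19.8 kcal/mol at B3LYP-D3(BJ)/def2-SVP, 19.8 kcal/mol at B3LYP-D3(BJ)/def2-TZVP, 23.0 kcal/mol at PBE0-D3(BJ)/def2-SVP, 26.2 kcal/mol at ωB97X-D/def2-TZVP and 26.8 kcal/mol at ωB97M-V/def2-TZVP. Each value can then be held against that of the level at which the geometries were optimised. With the functional kept and the basis set exchanged, in electronic energy in the gas phase, the change from B3LYP-D3(BJ)/def2-SVP to B3LYP-D3(BJ)/def2-TZVP//B3LYP-D3(BJ)/def2-SVP moves the barrier, counted from the reactant at its lowest located minimum, by 0.0 kcal/mol, which counts as about the same. With the basis set kept and the functional exchanged, in electronic energy in the gas phase, the change from B3LYP-D3(BJ)/def2-SVP to PBE0-D3(BJ)/def2-SVP//B3LYP-D3(BJ)/def2-SVP raises the barrier, counted from the reactant at its lowest located minimum, by 3.2 kcal/mol. With both exchanged, in electronic energy in the gas phase, the change from B3LYP-D3(BJ)/def2-SVP to ωB97X-D/def2-TZVP//B3LYP-D3(BJ)/def2-SVP raises the barrier, counted from the reactant at its lowest located minimum, by 6.5 kcal/mol.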